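`C[C:2]([CH3:9])=[CH:7][CH-:6][N+:4]#[C:3]C#N>>C[C:2](=[CH2:9])/[CH:7]=[CH:6]\[N:4]=[CH:3]\C#N`

`CC(C)[C:3]#[N+:4][CH-:6][CH:7]=[C:2](C)[CH3:9]>>CC(C)/[CH:3]=[N:4]/[CH:6]=[CH:7]\[C:2](C)=[CH2:9]`

The pair shown is made of two reactions of a single class: each time, from left to right as drawn, a [1,6] shift of hydrogen from a methyl group, cis to the dipole on the far carbon of the vinyl group, to the nitrile carbon of a C-vinyl nitrile ylide, giving a 2-azatriene.

The cyano member and the isopropyl member differ at one position, the group on C3: a cyano group in the cyano member, an isopropyl group in the isopropyl member. On the left-hand side of each reaction stands a nitrile ylide. Its nitrile carbon is C3; the nitrogen beside it, N4, carries the positive formal charge, and C6, bonded to N4, carries the negative one. C6 is bonded to C7, and C7 is double-bonded to C2, a carbon bearing two methyl groups, one of them C9 with its H9. On the right-hand side stands an uncharged azatriene. In both reactions the H9-C3 bond forms and the H9-C9 bond breaks. C9-C2 rises to a double bond, with C9 now a methylene end. C7-C6 rises to a double bond, and C2-C7 drops to a single bond. The carbon-nitrogen triple bond of the left-hand side is a double bond on the right-hand side, and both formal charges are gone. The changed group stands on C3 on both sides, an atom whose bonds change: on the right-hand side, C3 carries this group and the former H9.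

A reaction energy is, for both members, the difference between the reactant and the product, each at its lowest located minimum, left-hand side subtracted from right-hand side; reaction energies are ranked with their signs, the more negative being the lower, and not ranked at 1.0 kcal/mol or less apart; reactants and products keep the structures optimised at B3LYP-D3(BJ)/def2-SVP, where their harmonic frequencies are computed as well; the reaction energies compared come from the single level B3LYP-D3(BJ)/def2-SVP, for the gas phase; each free energy is that of ideal gases at 1 atm and 298.15 K. The reaction energies in electronic energy are -21.4 kcal/mol (the cyano member) and -22.7 kcal/mol (the isopropyl member); the two differ by 1.3 kcal/mol, with the isopropyl member the lower. The cyano member has a reaction energy of -19.7 kcal/mol in free energy, the isopropyl member one of -20.5 kcal/mol: too close to call, the difference being 0.8 kcal/mol. On paper, the isopropyl member's reaction forwards and the cyano member's backwards add up to an exchange, whose energy is the isopropyl member's reaction energy less the cyano member's. On going from electronic energy to free energy the reaction energy of the cyano member shifts by +1.7 kcal/mol, the one of the isopropyl member by +2.2 kcal/mol; that takes the difference from -1.3 kcal/mol to -0.8 kcal/mol: a change of 0.5 kcal/mol. For 123 counted pairs from 113 reactions of the class, signs aside, the median is 2.1 kcal/mol for a reaction energy's shift and 0.5 kcal/mol for a difference's change, and 1.0 kcal/mol bounds the change in eight pairs out of ten; a lower member can be named in electronic energy in 88 pairs: in free energy the same member is lower in 78, the other in none, and the call is too close in 10; the pairs counted for the class include this pair. Given a further pair from this class, take the difference in free energy to be its value in electronic energy: within 1.0 kcal/mol of that value eight times out of ten; the lower member stays the lower in 78 of 88 pairs that can be ranked; for a single reaction energy the median shift is 2.1 kcal/mol: at least twice a difference's 0.5 kcal/mol; the counts compare one setting with the other and give no verdict on the harmonic treatment. The rule, applied to this pair, misses by 0.5 kcal/mol, within the 1.0 kcal/mol allowed; the ranking that can be given in electronic energy, with the isopropyl member lower, is too close to call in free energy.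

How often such an estimate holds was counted on some computed cases of the class; for further cases it may hold less often.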